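`C(Oc1c(cc(c(OC)[c:3]1)OC)[C@H]1C(=O)c2ccc(O)cc2OC1)[CH:2]=[CH2:9]`

How does the radical carbon C3 in this molecule close onto its own allyl group, and what is the barrier?

Start with the bonds C9-C3 and C9-C2 in the reaction as drawn: `C(Oc1c(cc(c(OC)[c:3]1)OC)[C@H]1C(=O)c2ccc(O)cc2OC1)[CH:2]=[CH2:9]>>c1c(O)ccc2C([C@H](c3c4OC[CH:2][CH2:9][c:3]4c(OC)c(c3)OC)COc12)=O`. C9-C3 forms. No drawn bond breaks. C9-C2, the double bond of the allyl group, becomes single. As drawn, the step is a closure of a six-membered ring by an aryl radical on an allyl group.

Now read the neighbours of the reacting atoms. C3 is the ring carbon that carries the unpaired electron. It lies between the ring carbon bearing the allyloxy group and a ring carbon bearing a methoxy group. C9 is the terminal methylene carbon of the allyl group. C2 is the inner carbon, joined to the methylene carbon on oxygen, and in the product C2 carries the unpaired electron. The bicyclic ketone unit with its hydroxyl group stands on the ring carbon at the other side of the allyloxy group.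

Two questions come from these drawings. How close are C9 and C3 at the saddle, and how long is C9-C2 there? The double bond of the reactant appears as C9-C2 at 1.32 Å at the reactant end. Next comes C9-C3 at 2.35 Å at the saddle point, beside C9-C2 measuring 1.34 Å in the transition state. The new ring shows C9-C3 measuring 1.51 Å at the end of the path, beside a C9-C2 length of 1.48 Å in the path's last minimum.

Now for the energies, and here gas-phase electronic energy is meant, measured from the reactant-side minimum. A neural network potential named OrbMol v2 supplied both geometries and energies. How high is the climb? The calculation puts it at a barrier of 6.2 kcal/mol. And where does the step finish? For that question we have a reaction energy of -40.9 kcal/mol between the minima at either end. The barrier is that of a single starting conformer. The potential approximates ωB97M-V/def2-TZVPD.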